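`F[C:6]F.COC(=O)[C:8]([Si](C)(C)C)=[CH2:2]`

Two bonds have to be made here, C6-C2 and C6-C8, both from the same carbon, C6, and C2-C8 drops to a single bond. Nothing else in either molecule changes its connections. The reaction as drawn is `F[C:6]F.COC(=O)[C:8]([Si](C)(C)C)=[CH2:2]>>COC(=O)[C@@:8]1([Si](C)(C)C)[C:6](F)(F)[CH2:2]1`. As drawn, from left to right, this step is an addition of a singlet carbene to an alkene (cyclopropanation).

Take the two starting materials in turn. The carbene `F[C:6]F` is a single carbon, C6, carrying two fluorines and nothing else. Count the connections at C6: on the left it has two bonds, both to fluorine, and on the right it has four, two to fluorine, one to C2 and one to C8. The alkene `[CH2:2]=[C:8](C(=O)OC)[Si](C)(C)C` has two quite different ends. C2 is a plain methylene end with its two hydrogens. C8 has no hydrogen at all and carries the methyl ester group and the trimethylsilyl group.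

All the atoms on the left turn up on the right, and nothing is lost. The product `COC(=O)[C@:8]1([Si](C)(C)C)[CH2:2][C:6]1(F)F` holds a three-membered ring. Its ring atoms are C2, C6 and C8. C6 keeps both fluorines, C2 keeps its hydrogens and C8 keeps both of its groups, so the ester group and the silyl group end up on one ring carbon. C8 is drawn as a stereocentre in the product.

Anyone planning this step wants numbers for the climb, and for those the convention has to be in place. What follows is electronic energy at B3LYP-D3(BJ)/def2-SVP in the gas phase, with each barrier counted from the complex of the two partners, wherever nothing else is named. Charges are IAO charges and bond orders are Wiberg bond orders in the IAO basis.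

Watch C6 and the two carbons of the alkene, C2 and C8: 25% of the way along the stretch of the path in which the bonds change, the electronic energy at B3LYP-D3(BJ)/def2-SVP in the gas phase lies 3.5 kcal/mol above the complex of the two partners; C6-C2 measures 2.20 Å (bond order 0.26), C6-C8 measures 2.73 Å (0.19).

Where on the path does the transition state lie? 35% of the stretch of the path in which the bonds change lies before the transition state. In the calculation, judged by how far the bond changes have come at the transition state, 35% on average (under 40% early, over 60% late), the transition state is early; the per cent of the stretch says where it lies on the way, which is another measure. Over its whole length, the path has a single stage.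

How high is that transition state? The calculation gives a 4.2 kcal/mol barrier in electronic energy above the complex of the two partners at B3LYP-D3(BJ)/def2-SVP in the gas phase. Beside it stands a 10.4 kcal/mol barrier in electronic energy above the complex of the two partners at ωB97M-V/def2-TZVP//B3LYP-D3(BJ)/def2-SVP in the gas phase.

The optimised structure at the top has the s-trans shape: the carbonyl group on C8 has its oxygen on the side of its bond to C8 away from the double bond C2-C8.

And toward the close of the stretch, what do C6-C2 and C6-C8 look like? 99% of the way along the stretch of the path in which the bonds change, the electronic energy at B3LYP-D3(BJ)/def2-SVP in the gas phase lies 39.5 kcal/mol below the complex of the two partners; C6-C2 measures 1.46 Å (bond order 1.01), C6-C8 measures 1.73 Å (0.80). From the point at 99% of that stretch the energy has 11.8 kcal/mol yet to fall to the minimum at the product end of the path. The step as a whole carries a reaction energy that comes to -51.3 kcal/mol in electronic energy between the minima at the two ends of the path at B3LYP-D3(BJ)/def2-SVP in the gas phase.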